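How high a barrier stands between this open chain and its ring? The step as drawn is `FC(F)[C:9]#[N+:2][CH-:5][C:3](C1CC1)=[O:4]>>FC(F)[c:9]1[o:4][c:3](C2CC2)[cH:5][n:2]1`. As drawn, from left to right, this step is a ring closure of a C-acyl nitrile ylide to an oxazole. On the left, C9 carries the difluoromethyl group and is triply bonded to N2, which bears the positive formal charge. N2 is joined to C5, which has one hydrogen and the negative formal charge. C5 is joined to C3, which carries the cyclopropyl group and a double bond to O4. The product on the right is a five-membered ring.

Following the electrons through this change takes a measure of its own. Here by bond order is meant the Wiberg bond order in the IAO basis, by charge the IAO charge, at B3LYP-D3(BJ)/def2-SVP. One bond must form, C9-O4, and none is drawn as breaking. In the ring, C3-O4 drops to a single bond and C5-C3 gains double-bond character, while C9-N2 drops to a double bond.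

What has to be known about the saddle point? Begin with the gap that must close. The closed ring has C9-O4 at 1.36 Å at the product end of the path. The optimised saddle point has C9-O4 at 2.38 Å at the transition state, with a bond order of 0.20 for C9-O4. How far along is that new bond? There, C9-O4 has covered 14% of the way to its product bond order.

And the three bonds that change their order? The saddle point has a bond order of 1.14 for C5-C3, a bond order of 2.06 for C9-N2 and a bond order of 1.64 for C3-O4. Has charge shifted at either end of the new bond? The oxygen end has -0.46 e on O4 at the reactant end of the path and -0.46 e on O4 at the transition state. The carbon end has 0.00 e on C9 at the reactant end of the path and 0.07 e on C9 at the transition state.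

Where, then, does this point lie between reactant and product? The saddle point is early. Is anything hiding between the two ends, some intermediate on the way? In the calculation, the path has a single stage.

Now the opening question can be taken up, and it needs a stated convention: energies are given in free energy (harmonic, 1 M) at ωB97M-V/def2-TZVP//B3LYP-D3(BJ)/def2-SVP in the gas phase and a barrier is counted from the minimum at the reactant end of the path, unless something else is named. How high is the barrier, and how much hangs on the choice of functional? On the geometries optimised at B3LYP-D3(BJ)/def2-SVP, the saddle point's and those of the minima on both sides, the barrier in free energy (harmonic, 1 M) above the minimum at the reactant end of the path in the gas phase comes to 4.1 kcal/mol at B3LYP-D3(BJ)/def2-SVP, 4.1 kcal/mol at PBE0-D3(BJ)/def2-SVP, 4.6 kcal/mol at ωB97X-D/6-311+G(d,p), 4.4 kcal/mol at ωB97X-D/def2-SVP and 3.7 kcal/mol at ωB97M-V/def2-TZVP. Does leaving the gas phase matter? At B3LYP-D3(BJ)/def2-SVP, in electronic energy, the SMD (solvation model based on density) continuum model of acetonitrile in place of the gas phase raises the barrier, counted from the reactant at its lowest located minimum, by 2.1 kcal/mol. Where does the step end? The ring closure comes out with a reaction energy that comes to -41.8 kcal/mol in free energy (harmonic, 1 M) between the minima at the two ends of the path at ωB97M-V/def2-TZVP//B3LYP-D3(BJ)/def2-SVP in the gas phase.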